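`CS[C:4](=[S:2])[O:6][c:8]1cccc(C2OCCO2)c1`

The bond C8-S2 has to be made and the bond C8-O6 has to be broken in `CS[C:4](=[S:2])[O:6][c:8]1cccc(C2OCCO2)c1>>CS[C:4]([S:2][c:8]1cccc(C2OCCO2)c1)=[O:6]`. The step drawn here, read from left to right, is a 1,3 shift of an aryl group from oxygen to sulfur in O-aryl thiono compounds. The reactant `CS[C:4](=[S:2])[O:6][c:8]1cccc(C2OCCO2)c1` is built around the carbon C4, which carries three heteroatoms: S2 by a double bond, O6 by a single bond, and an unlabelled sulfur atom that bears a methyl group. O6 links C4 to C8, a carbon of a benzene ring. C8 carries no hydrogen, and each of its two ring neighbours carries one. A second substituent stands on the benzene ring, meta to C8. This substituent is a cyclic acetal: a five-membered ring of two oxygens and three carbons, attached to the benzene ring through the carbon between its two oxygens. That acetal carbon carries one hydrogen. The product `CS[C:4](=[O:6])[S:2][c:8]1cccc(C2OCCO2)c1` is an isomer of the reactant, and neither side has a formal charge. In the product, S2 links C4 to C8, and O6 is bonded to C4 alone. O6-C4 rises to a double bond, and C4-S2 drops to a single bond. C4 is now a carbonyl carbon flanked by two sulfur atoms, one bearing the methyl group and the other, S2, bearing the aryl group. Reaction energies are differences between the reactant and the product, each at its lowest located minimum; the energies are electronic, in the gas phase; both levels are run on one set of geometries, from B3LYP-D3(BJ)/def2-SVP. This step's reaction energy is -13.3 kcal/mol at B3LYP-D3(BJ)/def2-SVP and -15.5 kcal/mol at B3LYP-D3(BJ)/def2-TZVP, a shift of -2.2 kcal/mol. Over 253 counted steps of this class, the median shift is -2.4 kcal/mol and eight of ten fall between -2.9 kcal/mol and -2.2 kcal/mol; among those counted, this step lies at the upper end of that span. On a further step of the class, its reaction energy at B3LYP-D3(BJ)/def2-SVP less 2.4 kcal/mol stands for the one at B3LYP-D3(BJ)/def2-TZVP, allowing 0.5 kcal/mol, that span's farthest reach from its median; what the margin covers is the shift's spread among the counted steps, not the error of either level. This step by the rule: -13.3 kcal/mol less 2.4 kcal/mol comes to -15.7 kcal/mol; the calculation at B3LYP-D3(BJ)/def2-TZVP has -15.5 kcal/mol; the difference, 0.2 kcal/mol, is inside the margin; if the 2.4 kcal/mol is left out, the gap comes to 2.2 kcal/mol.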